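In `CC[S:9]C` the sulfur atom S9 carries an ethyl group and a methyl group; it has two single bonds, no bond to oxygen and no formal charge. In `N#Cc1ccc([C:6](=[O:3])[O:5][OH:4])cc1` the carbonyl carbon C6 stands on a six-membered benzene ring, and the cyano group sits para to it on that ring. C6 bears the doubly bonded oxygen O3 and the singly bonded oxygen O5. O5 is joined by a single bond to O4, and O4 carries the hydrogen H4, so the chain from C6 runs through two oxygen atoms and ends in a hydroxyl group. The reaction as drawn is `CC[S:9]C.N#Cc1ccc([C:6](=[O:3])[O:5][OH:4])cc1>>CC[S@@:9](C)=[O:4].N#Cc1ccc([C:6]([OH:3])=[O:5])cc1`. The step drawn here, read from left to right, is an oxidation of a sulfide or thiophene at sulfur by a peracid.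

The oxygen atom that passes to sulfur is O4, the outer atom of the peroxy chain, while O5 stays on C6. Two bonds form, S9-O4 and H4-O3, and two break, O4-H4 and O4-O5. The hydrogen H4 therefore leaves O4 and comes to rest on O3, the carbonyl oxygen of the peracid. C6 keeps both of its oxygen atoms and its bond to the ring: O5-C6 rises to a double bond, and C6-O3 drops to a single bond. The bonds of the cyano group, the benzene ring and the ethyl and methyl groups stay as drawn, and no atom carries a formal charge on either side. What is new in the sulfoxide `CC[S@@:9](C)=[O:4]` is the double bond from S9 to O4, and S9 now bears three different groups and is drawn with one configuration. What is new in the acid `N#Cc1ccc([C:6](=[O:5])[OH:3])cc1` is a carboxyl group in which O5 is the carbonyl oxygen and O3 bears the former H4.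

Geometries from B3LYP-D3(BJ)/def2-SVP; on them electronic energies in the gas phase, barriers from the complex of the two partners. Counted from the separated molecules this step's barrier at B3LYP-D3(BJ)/def2-SVP is 1.1 kcal/mol: the two first bind to a complex 11.3 kcal/mol below them, and it is from that complex that the climb to the saddle point starts; so the barriers here count from it. The depth of the complex is no sharp number here: in a double-zeta basis close partners borrow each other's basis functions, and that lowers both the complex and the transition state by a few kcal/mol against the separated molecules. Between B3LYP-D3(BJ)/def2-SVP and ωB97M-V/def2-TZVP this step's barrier moves by +6.0 kcal/mol: from 12.4 kcal/mol to 18.4 kcal/mol. Of its class 75 steps are computed alike: for them that move has a median of +6.7 kcal/mol, and eight of ten lie between +6.0 kcal/mol and +8.0 kcal/mol: this step lies at the lower edge of that span. A next step of this class computed alike: its barrier at B3LYP-D3(BJ)/def2-SVP plus the class's median, give or take 1.3 kcal/mol, is what to expect at ωB97M-V/def2-TZVP: it held in eight of ten or more of these steps. For this step the sum is 19.1 kcal/mol and the barrier at ωB97M-V/def2-TZVP 18.4 kcal/mol: 0.7 kcal/mol apart, within the allowance; without the median added the miss is 6.0 kcal/mol; this step is itself among the 75 steps counted.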